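`[CH:6]#[N+:3][NH-:5].COC(=O)[CH:1]=[C:8](C)C`

C6-C8 and N5-C1 are the two bonds that have to be made, and the drawing marks none as broken: `[CH:6]#[N+:3][NH-:5].COC(=O)[CH:1]=[C:8](C)C>>COC(=O)[C@@H:1]1[NH:5][N:3]=[CH:6][C:8]1(C)C`. The step drawn here, read from left to right, is a 1,3-dipolar cycloaddition of a nitrile imine to an alkene.

What are the two molecules? The nitrile imine is the parent one, a chain of three heavy atoms. C6 carries one hydrogen and is triply bonded to N3, which bears the positive formal charge. N3 is singly bonded to N5, which carries one hydrogen and the negative formal charge. The alkene is a methyl ester, with the double bond C8-C1. C1 bears one hydrogen and the ester group, and C8 bears two methyl groups.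

What becomes of the multiple bonds? C8-C1 drops to a single bond. C6-N3, triple in the nitrile imine, is a double bond in the product, and the formal charges on N3 and N5 are gone.

What does the product look like? It is a neutral five-membered ring of C1, N5, N3, C6 and C8, a pyrazoline. C1 is a stereocentre, drawn as one configuration, between N5, C8, the ester group and its hydrogen.

The geometries are those optimised in the gas phase, and a solvent model enters by single-point energies on them; as its zero a barrier has the separated molecules; every barrier here is an electronic energy at B3LYP-D3(BJ)/def2-SVP.

For this step a barrier of 4.9 kcal/mol in the gas phase stands beside one of 5.6 kcal/mol in a conductor-like polarizable continuum model of toluene, and the shift is +0.7 kcal/mol.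

Across the 217 steps counted in this class, the median shift of the barrier is +1.2 kcal/mol; eight of ten lie between +0.8 kcal/mol and +1.7 kcal/mol; this step, itself counted, lies below that span.

For a further step that belongs to this class, add 1.2 kcal/mol to its barrier in the gas phase to estimate the one in the conductor-like model of toluene; that estimate has a margin of 0.5 kcal/mol, the span's greatest distance from the median; such a margin leaves the continuum model's own error aside.

With this step's own numbers the rule reads 4.9 kcal/mol plus 1.2 kcal/mol, or 6.1 kcal/mol, and the calculation in the conductor-like model of toluene has 5.6 kcal/mol; the two lie 0.5 kcal/mol apart, inside the margin; without the 1.2 kcal/mol of the rule the gap is 0.7 kcal/mol; the margin goes by the span's longer side, so a step past the end that lies nearer the median may still be inside it.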